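Let us put the step on the board and take our time with it: `CC[C:4]([CH:2]=[CH2:5])=[CH2:3].c1cc(C[CH:6]=[O:8])co1>>CC[C:4]1=[CH:2][CH2:5][O:8][C@@H:6](Cc2ccoc2)[CH2:3]1`.

The forecaster reasoned that an aldehyde with no Lewis acid at hand should be a weak dienophile. As drawn, from left to right, this step is a hetero-Diels-Alder reaction of a diene with a heterodienophile. Partner A is `[CH2:5]=[CH:2][C:4](=[CH2:3])CC`, which bears C2, C3, C4 and C5, and partner B is `[O:8]=[CH:6]Cc1ccoc1`, which bears C6 and O8.

Now we read the drawing slowly. C3 and C5 are the two methylene ends of partner A, and C6 and O8 are the carbonyl pair of partner B. The ethyl group stands on C4, and the furylmethyl group stands on C6. C3-C6 forms and C5-O8 forms, which closes a six-membered ring through O8. C3-C4 drops to a single bond, C2-C5 drops to a single bond, C6-O8 drops to a single bond and C4-C2 rises to a double bond.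

Back to the forecaster, who had only this drawing to go on. It reasoned that the carbonyl oxygen should be a poor partner for the end of the diene. The forecaster expected a barrier above that of an all-carbon pairing with an activated alkene. It thought the ethyl group on C4 should make the diene more reactive. It mistakenly judged the placement of the ethyl and furylmethyl groups to be the less favoured one, though it is the one usually favoured when such a diene meets an aldehyde, and on that premise it reasoned that these two effects would roughly offset.

For the geometry, the forecaster reasoned that C6 should be the electrophilic end of the aldehyde and that C3 should be the nucleophilic end of the diene. It concluded that C3-C6 should be well along at the saddle point. It expected C5-O8 to stay long, since a carbon-oxygen bond should be weaker and more polar as it forms. The forecaster judged that one bond running ahead of a lagging partner would make the transition state central.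

Those are the forecaster's claims, so let us turn to the calculation and take them one at a time. Let us fix our terms: the level is ωB97M-V/def2-TZVP//B3LYP-D3(BJ)/def2-SVP in the gas phase, the energies are given in electronic energy and a barrier is counted from the separated molecules, unless something else is named. We start with the two ends of the path, where the calculation places a reaction energy of -29.1 kcal/mol at ωB97M-V/def2-TZVP//B3LYP-D3(BJ)/def2-SVP in the gas phase, in electronic energy, between the separate, relaxed molecules of the two sides.

How high is the climb between those ends? One set of structures, the saddle point and the minima on both sides as optimised at B3LYP-D3(BJ)/def2-SVP, gives a barrier in electronic energy above the separated molecules in the gas phase of 17.7 kcal/mol at B3LYP-D3(BJ)/def2-SVP, 25.9 kcal/mol at B3LYP/6-31G(d), 16.5 kcal/mol at B3LYP-D3(BJ)/6-31G(d), 20.8 kcal/mol at ωB97X-D/def2-SVP and 23.5 kcal/mol at ωB97M-V/def2-TZVP. The blind forecast of 28.0 kcal/mol for the barrier in electronic energy above the separated molecules at ωB97M-V/def2-TZVP//B3LYP-D3(BJ)/def2-SVP in the gas phase lies 4.5 kcal/mol over the calculated value.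

What shape has the path? The path runs in one stage. The saddle point we are following is the endo one, with the reacting atoms in a ring of six atoms.

Now we go to the top of the climb and measure the carbon-carbon contact. The optimised structure has C3-C6 at 2.04 Å at the transition state. The forecast of 2.10 Å for C3-C6 is 0.06 Å longer than the calculated value and counts as a hit.

Next we cross the ring to the contact that reaches oxygen. Here the structure has C5-O8 at 2.04 Å. The forecast of 2.32 Å for C5-O8 is 0.28 Å longer than the calculated value.

For scale, we write the finished ring beside these contacts: the product end of the path has C3-C6 at 1.53 Å at the product end of the path and C5-O8 at 1.41 Å.

Distances are one measure, and we want the electrons as well. Now for bond orders and charges: the bond orders are of Wiberg's kind, in the IAO basis and the charges are IAO charges, at B3LYP-D3(BJ)/def2-SVP.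

Where does the charge go as the two molecules meet? Partner A has given up 0.20 e of charge at the transition state, and partner B has taken up 0.20 e of charge at the transition state.

Which atoms carry it? At the diene end that meets oxygen we set side by side a charge of -0.28 e on C5 at the reactant end of the path and a charge of -0.13 e on C5 at the transition state. On the oxygen itself the pair is a charge of -0.38 e on O8 at the reactant end of the path and a charge of -0.45 e on O8 at the transition state. The carbonyl carbon offers a charge of 0.28 e on C6 at the reactant end of the path and a charge of 0.18 e on C6 at the transition state.

What do the old bonds look like at the saddle point? Inside partner A the calculation shows C4-C2 with a bond order of 1.38, C3-C4 with a bond order of 1.38 and C2-C5 with a bond order of 1.50. In partner B the carbonyl stands as C6-O8 with a bond order of 1.44.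

That leaves the new bonds, and the question of how far along the path this structure stands. C3-C6 has made 48% of its change in bond order, and C5-O8 has made 35% of its change in bond order. On average the two forming bonds stand at 42% of their change in bond order, and the pair carries a synchronicity of 0.85 at the transition state. The blind forecast that the transition state would be central holds: the transition state is central.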